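What sits on and next to the reacting atoms can be read straight from the drawing: `[CH:7]#[N+:8][NH-:2].C[C@@H](C(F)(F)F)[CH:1]=[O:4]>>C[C@@H](C(F)(F)F)[C@@H:1]1[NH:2][N:8]=[CH:7][O:4]1`.

The step drawn here, read from left to right, is a 1,3-dipolar cycloaddition of a nitrile imine to a carbonyl group.

Which molecules stand on the left of the arrow? One is `[CH:7]#[N+:8][NH-:2]`, the nitrile imine: a chain of C7, N8 and N2, with a triple bond between C7 and N8, a positive formal charge on N8 and a negative formal charge on N2. Each end atom of the chain carries one hydrogen and no further group. The other is `C[C@H]([CH:1]=[O:4])C(F)(F)F`, an aldehyde, with its carbonyl carbon C1 double-bonded to O4. C1 carries a hydrogen, and the carbon next to it is a stereocentre bearing a methyl group and a trifluoromethyl group.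

What stands on the right? A single molecule, `C[C@H]([C@@H:1]1[NH:2][N:8]=[CH:7][O:4]1)C(F)(F)F`, with a ring of five atoms that runs O4, C1, N2, N8, C7 and back to O4. It carries no formal charges.

Which bonds are new? C7-O4 forms, joining the carbon end of the chain to the carbonyl oxygen, and N2-C1 forms, joining the nitrogen end to the carbonyl carbon.

Which bonds are gone? No drawn bond breaks. O4-C1 drops to a single bond, and C7-N8, a triple bond on the left, is a double bond on the right.

What has become of C1? It is a new stereocentre, drawn with one defined configuration, directly beside the stereocentre of the aldehyde.

Throughout this class two molecules become one; both reaction energies are differences between the separate, relaxed molecules of the two sides, product side less reactant side; the level is B3LYP-D3(BJ)/def2-SVP in the gas phase, for geometries and harmonic frequencies too. The electronic reaction energy of this step, -52.3 kcal/mol, becomes -46.0 kcal/mol with zero-point energy: the correction amounts to +6.3 kcal/mol. Every vibration keeps some energy even at absolute zero, its zero-point energy; two molecules end as one, so free motion has turned into further vibrations, and the product side holds more zero-point energy. Over all 22,029 computed steps in which two molecules become one, whatever their class, none larger than 28 non-hydrogen atoms, the corrections centre on a median of +4.5 kcal/mol, with four in five between +3.4 kcal/mol and +5.6 kcal/mol; without a class to go by, the estimate is the electronic reaction energy plus 4.5 kcal/mol, give or take 1.1 kcal/mol. That margin comes from the classes counted, most of them cycloadditions, and holds less often outside them. Set apart as this class, 67 counted steps show a median correction of +5.2 kcal/mol, with +4.2 kcal/mol to +6.3 kcal/mol for four in five; the step told here stands at the upper end of that range. The reaction energy with zero-point energy of a further step of this class is estimated by its electronic reaction energy plus 5.2 kcal/mol, the margin being 1.1 kcal/mol (how far that range reaches from its median); it is the correction's spread that the margin measures: how accurate the reaction energy is at this level is another matter. Here the rule by the count of molecules yields -47.8 kcal/mol and the calculation -46.0 kcal/mol: a gap of 1.8 kcal/mol, outside that rule's margin of 1.1 kcal/mol. With the class's median instead, -52.3 kcal/mol plus 5.2 kcal/mol makes -47.1 kcal/mol, 1.1 kcal/mol away from the computed -46.0 kcal/mol, inside the class's margin of 1.1 kcal/mol; on this step the class's rule is the closer of the two.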